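We write the step on the board, `O=[C:3]=[C:4](Cl)Cl.CC[C:8]#[C:6]C1OCCO1>>CC[C:8]1=[C:6](C2OCCO2)[C:3](=O)[C:4]1(Cl)Cl`, and two bonds have to form: C4-C8 and C3-C6. Nothing is drawn as breaking outright, yet C4-C3 drops to a single bond, and C6-C8 drops from triple to double. The step drawn here, read from left to right, is a [2+2] cycloaddition of a ketene with an alkyne to a cyclobutenone. Let us keep the two molecules apart by name: partner A is `O=[C:3]=[C:4](Cl)Cl`, which bears C3 and C4, and partner B is `CC[C:8]#[C:6]C1OCCO1`, which bears C6 and C8.

Now we look at what sits on the reacting atoms. C4 bears two chlorine atoms, and C3 keeps its oxygen as the carbonyl group of the product. C8 bears an ethyl group, and C6 bears a cyclic acetal. That acetal ring has five atoms, two of them oxygen, and it stays intact on both sides of the arrow. The new ring has four atoms.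

So we have some questions for the board. Do the two new bonds grow in step, or has one of them come further at the saddle point? Which partner gives electrons to the other? What does it cost to bend each partner into shape? And how high is the climb?

We begin with the geometry. The saddle point has C4-C8 at 2.91 Å and C3-C6 at 1.85 Å at the transition state. For scale, the product has a C4-C8 distance of 1.52 Å at the product end of the path and a C3-C6 distance of 1.49 Å. Before we talk about bond orders, we fix our terms: the charges are IAO charges and the bond orders are of Wiberg's kind, in the IAO basis, at B3LYP-D3(BJ)/def2-SVP. At the transition state, C4-C8 is less advanced than C3-C6, because the bond order of C4-C8 at the transition state, 0.07, is smaller than that of C3-C6, 0.42. Against the whole path, C3-C6 stands at 41% of its change in bond order at the transition state, and C4-C8 stands at 7% of its change in bond order. And what about the two bonds that lose order? The saddle point has C4-C3 with a bond order of 1.48 and C6-C8 with a bond order of 2.36.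

What motion carries the system over the saddle point? The calculation finds a single imaginary frequency of 233i cm-1. Within that mode, C3-C6 makes up 96% of the stretching of the two forming bonds in the imaginary mode, and C4-C8 makes up 4% of the stretching of the two forming bonds in the imaginary mode. Where does this point lie between the two ends? The transition state is early, and the two forming bonds have made 24% of their change in bond order on average at the transition state.

Which way do the electrons go? Partner B has given up 0.30 e of charge at the transition state, and partner A has taken up 0.30 e of charge at the transition state. The frontier orbitals speak to the same question: the gap from the HOMO of partner B to the LUMO of partner A at B3LYP-D3(BJ)/def2-SVP, 4.4 eV, is smaller than the gap from the HOMO of partner A to the LUMO of partner B at B3LYP-D3(BJ)/def2-SVP, 7.2 eV.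

Now we turn to energies, and unless the sentence names something else, read every energy as electronic energy at ωB97M-V/def2-TZVP on geometries from B3LYP-D3(BJ)/def2-SVP in the gas phase and every barrier as measured from the separated molecules. For the height of the climb, the calculation gives a barrier that comes to 9.7 kcal/mol in electronic energy above the separated molecules at ωB97M-V/def2-TZVP//B3LYP-D3(BJ)/def2-SVP in the gas phase. What about the bending of each partner? The electronic distortion energy of partner B at B3LYP-D3(BJ)/def2-SVP in the gas phase, 5.3 kcal/mol, is smaller than that of partner A, 20.9 kcal/mol. Setting the cost of bending against the attraction between the partners, the 20.9 kcal/mol of electronic energy to distort partner A, the 5.3 kcal/mol of electronic energy to distort partner B and the electronic interaction energy of -23.0 kcal/mol between them add up to the barrier of 3.2 kcal/mol in electronic energy above the separated molecules at B3LYP-D3(BJ)/def2-SVP in the gas phase.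

Where does the step end? The computed profile closes with a reaction energy of -59.4 kcal/mol in electronic energy between the separate, relaxed molecules of the two sides at ωB97M-V/def2-TZVP//B3LYP-D3(BJ)/def2-SVP in the gas phase.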